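Take the drawing as it stands: `C1CC1[N+:1](=[CH2:3])[O-:2].C[C:5](C)=[CH2:8]>>C[C:5]1(C)[O:2][N:1](C2CC2)[CH2:3][CH2:8]1`. In `[CH2:3]=[N+:1]([O-:2])C1CC1`, N1 carries a cyclopropyl group, the methylene carbon C3 and the oxygen O2, with a formal positive charge on N1 and a formal negative charge on O2. In `[CH2:8]=[C:5](C)C`, C5 bears two methyl groups, and C8 is a methylene end. Two bonds form, C3-C8 and O2-C5. C3-N1 drops to a single bond, and so does C8-C5. The product `C[C:5]1(C)[CH2:8][CH2:3][N:1](C2CC2)[O:2]1` holds a ring of five atoms, with the cyclopropyl group on N1 and the two methyl groups on C5. The step drawn here, read from left to right, is a 1,3-dipolar cycloaddition of a nitrone to an alkene.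

A careful reader asks what a phrase like "the barrier" conceals. Counted from which starting point? Computed with which method? Around the molecules, which medium? Each question needs its own answer before a number means anything.

Energies are given in electronic energy at ωB97M-V/def2-TZVP//B3LYP-D3(BJ)/def2-SVP in the gas phase and a barrier is counted from the separated molecules, unless something else is named. For this climb the calculation gives a 16.0 kcal/mol barrier in electronic energy above the separated molecules at ωB97M-V/def2-TZVP//B3LYP-D3(BJ)/def2-SVP in the gas phase.

Is that the only place to start counting? The two partners also form a complex, and that minimum lies on the path. The same saddle point then stands at an 18.1 kcal/mol barrier in electronic energy above the complex of the two partners at ωB97M-V/def2-TZVP//B3LYP-D3(BJ)/def2-SVP in the gas phase. How far apart do the two zeros lie at the level of the geometries? Counted from the complex of the two partners the barrier in electronic energy at B3LYP-D3(BJ)/def2-SVP in the gas phase is 3.7 kcal/mol higher than counted from the separated molecules. The depth of the complex is no sharp number here: in a double-zeta basis close partners borrow each other's basis functions, and that lowers both the complex and the transition state by a few kcal/mol against the separated molecules.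

Now hold the structures still and ask what the method alone does to the count. With the saddle point and the minima on both sides kept as optimised at B3LYP-D3(BJ)/def2-SVP, the barrier in electronic energy above the separated molecules in the gas phase comes to 11.2 kcal/mol at B3LYP-D3(BJ)/def2-SVP, 19.2 kcal/mol at B3LYP/6-31G(d), 10.9 kcal/mol at B3LYP-D3(BJ)/6-31G(d) and 16.0 kcal/mol at ωB97M-V/def2-TZVP. How large is each shift from the level of the geometries? Set against B3LYP-D3(BJ)/def2-SVP, B3LYP/6-31G(d)//B3LYP-D3(BJ)/def2-SVP raises the barrier, counted from the separated molecules, by 8.0 kcal/mol; both barriers are in electronic energy in the gas phase. Set against B3LYP-D3(BJ)/def2-SVP, B3LYP-D3(BJ)/6-31G(d)//B3LYP-D3(BJ)/def2-SVP moves the barrier, counted from the separated molecules, by 0.3 kcal/mol: the two values count as about the same; both barriers are in electronic energy in the gas phase.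

What remains to test is the medium. Going from the gas phase to a conductor-like polarizable continuum model of acetonitrile at B3LYP-D3(BJ)/def2-SVP, in electronic energy, raises the barrier, counted from the separated molecules, by 2.0 kcal/mol. With a second model of that solvent, going from the gas phase to the SMD (solvation model based on density) continuum model of acetonitrile at B3LYP-D3(BJ)/def2-SVP, in electronic energy, raises the barrier, counted from the separated molecules, by 1.5 kcal/mol. With another solvent, going from the gas phase to the SMD (solvation model based on density) continuum model of toluene at B3LYP-D3(BJ)/def2-SVP, in electronic energy, raises the barrier, counted from the separated molecules, by 1.2 kcal/mol.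

Where does the step lead? The step has a reaction energy of -24.0 kcal/mol in electronic energy between the minima at the two ends of the path at B3LYP-D3(BJ)/def2-SVP in the gas phase. The path has a reaction energy of -29.9 kcal/mol in electronic energy between the minima at the two ends of the path at ωB97M-V/def2-TZVP//B3LYP-D3(BJ)/def2-SVP in the gas phase.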